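`C[C:2](C)=[S+:7][O-:3].CC(C)[C:6]#[CH:5]`

Five atoms make up the ring in which the bonds change: C2, S7, O3, C6 and C5, in that order around the ring, with C5 joined back to C2. The step as drawn runs `C[C:2](C)=[S+:7][O-:3].CC(C)[C:6]#[CH:5]>>CC(C)[C:6]1=[CH:5][C:2](C)(C)[S:7][O:3]1`. 

As drawn, from left to right, this step is a 1,3-dipolar cycloaddition of a sulfine (a thiocarbonyl oxide) to an alkyne.

On the left stands the sulfine `C[C:2](C)=[S+:7][O-:3]`. Its sulfur, S7, carries the formal positive charge and is double-bonded to C2, which bears two methyl groups. O3 is singly bonded to S7 and carries the formal negative charge. Beside it stands the alkyne `[CH:5]#[C:6]C(C)C`, with a triple bond between C6, which bears an isopropyl group, and C5, the terminal carbon with its hydrogen.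

Two bonds form: C2-C5 closes one side of the ring and O3-C6 closes the other. C2-S7 drops to a single bond. C5-C6 is drawn triple in the alkyne and double in the ring of `CC(C)[C:6]1=[CH:5][C:2](C)(C)[S:7][O:3]1`. In that ring, S7 is bonded to C2 and O3, and neither atom carries a formal charge. C2 keeps its two methyl groups, the isopropyl group stays on C6, now a neighbour of O3, and C5 keeps its hydrogen.

To follow the path, two conventions come in. What follows is electronic energy at B3LYP-D3(BJ)/def2-SVP in the gas phase wherever nothing else is named, with each barrier counted from the complex of the two partners. The charges are IAO charges and the bond orders are of Wiberg's kind, in the IAO basis.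

The path itself comes next. The path has a single stage. The atoms to watch are C2 and C5 on one side of the ring, O3 and C6 on the other. 25% into the stretch of the path in which the bonds change, the electronic energy at B3LYP-D3(BJ)/def2-SVP in the gas phase stands at 19.8 kcal/mol above the complex of the two partners; C2-C5 is 2.27 Å long (bond order 0.24), O3-C6 is 2.37 Å long (0.16).

Where on this stretch does the transition state lie? The transition state comes at 34% of the stretch of the path in which the bonds change. The saddle point carries a 20.9 kcal/mol barrier in electronic energy above the complex of the two partners at B3LYP-D3(BJ)/def2-SVP in the gas phase. Beside it stands a 28.3 kcal/mol barrier in electronic energy above the complex of the two partners at ωB97M-V/def2-TZVP//B3LYP-D3(BJ)/def2-SVP in the gas phase.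

How far have the bond changes come at that saddle point? Judged by how far the bond changes have come at the transition state, 30% on average (under 40% early, over 60% late), the transition state is early; the per cent of the stretch says where it lies on the way, which is another measure.

Do C2-C5 and O3-C6 change together or one after the other? Along the path O3-C6 lags behind C2-C5. In figures, C2-C5 is half changed at 42% of the stretch of the path in which the bonds change, and O3-C6 is half changed at 57% of that stretch.

Look again at C2-C5 and O3-C6, the new bonds that join the sulfine to the alkyne. 99% into the stretch of the path in which the bonds change, the electronic energy at B3LYP-D3(BJ)/def2-SVP in the gas phase stands at 35.6 kcal/mol below the complex of the two partners; C2-C5 is 1.56 Å long (bond order 0.97), O3-C6 is 1.46 Å long (0.97). The point at 99% of that stretch is not the path's end: its energy stands 16.9 kcal/mol above the minimum at the product end of the path. The step as a whole comes with a reaction energy in electronic energy between the minima at the two ends of the path at B3LYP-D3(BJ)/def2-SVP in the gas phase that comes to -52.5 kcal/mol. A basis as small as def2-SVP describes oxidised sulfur poorly. This step's reaction energy is better taken from ωB97M-V/def2-TZVP, which on the same geometries gives -43.9 kcal/mol.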